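Four bonds have to change on this drawing: `Oc1ccc([C@H:6]2[CH:9]=[CH:4][CH2:7]2)cc1>>Oc1ccc(/[CH:6]=[CH:9]/[CH:4]=[CH2:7])cc1`. C6-C7 breaks. C6-C9 rises to a double bond, C4-C7 rises to a double bond, and C9-C4 drops to a single bond.

Start with the reactant, `Oc1ccc([C@H:6]2[CH:9]=[CH:4][CH2:7]2)cc1`. It is a cyclobutene, a four-membered carbon ring with one double bond, and one of its saturated carbons carries a phenol ring, with the hydroxyl group para to that carbon. C6 is the carbon in question: it holds the phenol ring, one hydrogen, C9 and C7, and it is the stereocentre of the reactant. C7 is the ring methylene, joined to C6 and C4. C9 and C4 are the two alkene carbons, each with one hydrogen.

No pair of atoms that stands apart in the reactant ends up bonded, and no hydrogen changes place, so this is a reorganisation of one molecule, with no reagent and no by-product. Four ring bonds holding five electron pairs become three chain bonds holding the same five pairs. The phenol ring and its hydroxyl group keep all their bonds.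

The product, `[CH2:7]=[CH:4]/[CH:9]=[CH:6]/c1ccc(O)cc1`, is a diene. Its chain runs C6, C9, C4, C7, with the phenol ring still on C6 and C7 as a terminal methylene. The drawing has the phenol ring and C4 on opposite sides of the double bond between C6 and C9, and C6 is no longer a stereocentre.

How high is the barrier to this ring opening, and how far does it differ from one setting to the next?

Each number in a solvent rests on single points at the gas-phase geometries, in electronic energy at B3LYP-D3(BJ)/def2-SVP, and is set against the gas phase; the barrier is counted from the minimum at the reactant end of the path; up to 0.5 kcal/mol counts as about the same. For opening the ring, the calculation arrives at a barrier of 26.5 kcal/mol in the gas phase. This path joins the closed cyclobutene to the open diene through one saddle point. With the conductor-like model, acetonitrile lowers the barrier by 0.3 kcal/mol; toluene lowers it by 0.1 kcal/mol: both count as about the same as in the gas phase. With SMD, acetonitrile raises the barrier by 0.2 kcal/mol; toluene raises it by 0.4 kcal/mol: both count as about the same as in the gas phase. Which of the two continuum models is used, the conductor-like one or SMD, moves the barrier by no more than 0.5 kcal/mol for either solvent. Charges are IAO charges. The labelled atoms are the four carbons of the cyclobutene ring as drawn, C6, C9, C4 and C7: at them C6-C7 breaks, C6-C9 rises to a double bond, C4-C7 rises to a double bond, and C9-C4 drops to a single bond. Signs aside, the labelled atoms bear about as much charge at the transition state as at the reactant end of the path. Take 100 steps computed alike whose labelled atoms bear about as much charge, signs aside, at the transition state: acetonitrile in the conductor-like model lowers the barrier in 48 of them, leaves it about the same in 35 and raises it in 17; this step is among the 35 with about the same barrier; in SMD acetonitrile leaves this step's barrier about the same.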